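`CCS/[CH:5]=[CH:3]/[CH:4]=[CH2:2].FC[CH:6]=[O:7]`

Let us begin with the ring of six reacting atoms at the saddle point, which runs C5, C3, C4, C2, O7, C6 and back to C5, and let us put the whole reaction on the board: `CCS/[CH:5]=[CH:3]/[CH:4]=[CH2:2].FC[CH:6]=[O:7]>>CCS[C@@H:5]1[CH:3]=[CH:4][CH2:2][O:7][C@@H:6]1CF`. The step drawn here, read from left to right, is a hetero-Diels-Alder reaction of a diene with a heterodienophile.

Now we read the drawing. On the left, the diene `[CH2:2]=[CH:4]/[CH:3]=[CH:5]/SCC` is an open chain of four carbons, C5, C3, C4 and C2, with its double bonds at C5-C3 and C4-C2. C5 carries the sulfur of the ethylthio group, and C2 is a methylene end. The heterodienophile `[O:7]=[CH:6]CF` brings the carbon-oxygen double bond C6-O7, and C6 carries the fluoromethyl group. On the right stands `CCS[C@@H]1C=CCO[C@@H]1CF`.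

Setting the two sides against each other, we find two new bonds: C5-C6 forms between two carbons, and C2-O7 forms between carbon and oxygen. C5-C3 drops to a single bond. C4-C2 drops to a single bond. C3-C4 rises to a double bond. C6-O7 drops to a single bond. The oxygen now sits in the product ring, bonded to C2 and C6, and the sulfur stays outside that ring on C5. The saddle point before us is the endo one.

The saddle point and the minima on both sides were optimised at B3LYP-D3(BJ)/def2-SVP in the gas phase, and every other level on our list is a single point on those geometries. That leaves us with plain questions. How high is the barrier at each level? What reaction energy goes with each? And how far does each level stand from the geometry's own?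

The level is B3LYP-D3(BJ)/def2-SVP in the gas phase, the energies are given in electronic energy and a barrier is counted from the separated molecules, unless something else is named.

We start the column of barriers with a barrier that comes to 18.4 kcal/mol above the separated molecules, in electronic energy at B3LYP-D3(BJ)/def2-SVP in the gas phase. The next entry is a barrier that comes to 27.5 kcal/mol above the separated molecules, in electronic energy at B3LYP/6-31G(d)//B3LYP-D3(BJ)/def2-SVP in the gas phase. Below it we write a barrier that comes to 28.2 kcal/mol above the separated molecules, in electronic energy at B3LYP/def2-SVP//B3LYP-D3(BJ)/def2-SVP in the gas phase. The column closes with a barrier that comes to 22.8 kcal/mol above the separated molecules, in electronic energy at M06-2X/6-311+G(d,p)//B3LYP-D3(BJ)/def2-SVP in the gas phase.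

Now the reaction energies, in a column of their own. We start with a -28.6 kcal/mol reaction energy between the separate, relaxed molecules of the two sides, in electronic energy at B3LYP-D3(BJ)/def2-SVP in the gas phase. The next entry is a -18.8 kcal/mol reaction energy between the separate, relaxed molecules of the two sides, in electronic energy at B3LYP/6-31G(d)//B3LYP-D3(BJ)/def2-SVP in the gas phase. Below it we write a -19.2 kcal/mol reaction energy between the separate, relaxed molecules of the two sides, in electronic energy at B3LYP/def2-SVP//B3LYP-D3(BJ)/def2-SVP in the gas phase. This column closes with a -30.1 kcal/mol reaction energy between the separate, relaxed molecules of the two sides, in electronic energy at M06-2X/6-311+G(d,p)//B3LYP-D3(BJ)/def2-SVP in the gas phase.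

Back to the barriers, level by level, in the same order. What separates the geometry's own level from the next entry? From B3LYP-D3(BJ)/def2-SVP to B3LYP/6-31G(d)//B3LYP-D3(BJ)/def2-SVP the barrier, counted from the separated molecules, rises by 9.1 kcal/mol; both barriers are in electronic energy in the gas phase. And the entry below it? From B3LYP-D3(BJ)/def2-SVP to B3LYP/def2-SVP//B3LYP-D3(BJ)/def2-SVP the barrier, counted from the separated molecules, rises by 9.8 kcal/mol; both barriers are in electronic energy in the gas phase. And the closing entry? From B3LYP-D3(BJ)/def2-SVP to M06-2X/6-311+G(d,p)//B3LYP-D3(BJ)/def2-SVP the barrier, counted from the separated molecules, rises by 4.4 kcal/mol; both barriers are in electronic energy in the gas phase.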